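`C/[N+:6]([CH2-:5])=[CH:7]\C#N.CC(C)(C)[CH:9]=[CH2:3]`

Notes on one swapped group. The ylide `[CH2-:5]/[N+:6](C)=[CH:7]/C#N` has a bare methylene end at C5, a methyl group on N6 and a cyano group on C7. The alkene has a terminal methylene at C3, and C9 carries the group that varies: tert-butyl in `[CH2:3]=[CH:9]C(C)(C)C`, trifluoromethyl in `[CH2:3]=[CH:9]C(F)(F)F`. In the same step C5-C9 forms, C7-C3 forms, and C3-C9 and N6-C7 each drop to a single bond. Each product has a five-membered ring with the nitrogen in it. The swap sits on C9, an atom that gains a bond. Only this group separates the two members.

The forecaster reasoned that the trifluoromethyl group would lower the empty orbital of the alkene and make it a better acceptor for the nucleophilic end C5. It reasoned that the tert-butyl group would raise that orbital and weaken the main frontier interaction. The forecaster expected the size of the tert-butyl group in the endo shape to add a further penalty. The forecaster concluded that the trifluoromethyl member would have the lower barrier, and it guessed a definite size for the gap.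

Barriers next: barriers are counted from the separated molecules; unless something else is named they are given in electronic energy, in the gas phase, at ωB97M-V/def2-TZVP//B3LYP-D3(BJ)/def2-SVP. The blind forecast that the trifluoromethyl member would have the lower barrier holds: the barrier in electronic energy above the separated molecules at ωB97M-V/def2-TZVP//B3LYP-D3(BJ)/def2-SVP in the gas phase for the tert-butyl member, 5.6 kcal/mol, is higher than that for the trifluoromethyl member, -2.3 kcal/mol. On the size of the gap, the blind forecast of 4.0 kcal/mol for the gap by which the trifluoromethyl member would lie below the other, both barriers taken in electronic energy above the separated molecules at ωB97M-V/def2-TZVP//B3LYP-D3(BJ)/def2-SVP in the gas phase, came out 3.9 kcal/mol too small. Read from one member to the other, the barrier in electronic energy above the separated molecules at ωB97M-V/def2-TZVP//B3LYP-D3(BJ)/def2-SVP in the gas phase of the trifluoromethyl member lies 7.9 kcal/mol below that of the tert-butyl member.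

Now each transition state, both of endo shape. The charges are IAO charges and the bond orders are of Wiberg's kind, in the IAO basis, at B3LYP-D3(BJ)/def2-SVP. The group stands on C9, and the charge there comes next. At this carbon, the charge on C9 at the transition state of the tert-butyl member, -0.16 e, is more positive than that at the transition state of the trifluoromethyl member, -0.24 e. At its alkene partner, the charge on C3 at the transition state of the tert-butyl member, -0.30 e, is more negative than that at the transition state of the trifluoromethyl member, -0.27 e.

Now the two forming bonds, C7-C3 and C5-C9. Taking their progress as a pair, the mean share of their change in bond order that the two forming bonds have made at the transition state of the tert-butyl member, 29%, is larger than that at the transition state of the trifluoromethyl member, 23%. Bond by bond, C5-C9 and C7-C3 are about equally far along at the transition state of the tert-butyl member, and at the transition state of the trifluoromethyl member, C7-C3 and C5-C9 are about equally far along. On the position along the path, the transition state is early in both members. For the remaining features, the two members are about the same in the charge on C7, the charge on C5 and the synchronicity, all at the transition state.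

Over the whole step, the reaction energy in electronic energy between the separate, relaxed molecules of the two sides at ωB97M-V/def2-TZVP//B3LYP-D3(BJ)/def2-SVP in the gas phase for the trifluoromethyl member, -67.1 kcal/mol, is lower than that for the tert-butyl member, -65.5 kcal/mol. One last look at the pair of barriers, with the method used for the geometries: the barrier in electronic energy above the separated molecules at B3LYP-D3(BJ)/def2-SVP in the gas phase for the trifluoromethyl member, -6.0 kcal/mol, is lower than that for the tert-butyl member, 2.3 kcal/mol.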